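`CC(=O)[N:8]=[S@:2](C(F)F)[CH2:1][C:5](C)=[CH2:6]`

A difluoromethyl group sits on S2 and an acetyl group on N8 in the reaction as drawn: `CC(=O)[N:8]=[S@:2](C(F)F)[CH2:1][C:5](C)=[CH2:6]>>CC(=O)[N:8]([CH2:6][C:5](C)=[CH2:1])[S:2]C(F)F`.

The step drawn here, read from left to right, is a [2,3] rearrangement of an allyl sulfilimine to an N-allyl sulfenamide.

What is the molecule on the left? It is a sulfilimine in which S2 carries three groups: the difluoromethyl group, N8 through a drawn double bond, and the methylene carbon C1. S2 is drawn with a defined configuration. C1 is joined to C5, which bears a methyl group and a double bond to the methylene carbon C6.

What is the molecule on the right? It is a sulfenamide in which N8 carries three groups: the acetyl group, S2 and the methylene carbon C6. S2 has two partners, N8 and the difluoromethyl group, each through a single bond, and it is drawn with no configuration. C6 is joined to C5, which bears the methyl group and a double bond to C1, now a methylene end.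

Which bonds differ between the two sides? C6-N8 forms, and C1-S2 breaks. Within the chain, C5-C1 rises to a double bond and C6-C5 drops to a single bond. The sulfur-nitrogen bond, drawn double on the left, is drawn single on the right.

The comparison is of electronic energies in the gas phase; one set of geometries, optimised at B3LYP-D3(BJ)/def2-SVP, serves both levels; a reaction energy is the difference between the reactant and the product, each at its lowest located minimum. For this step the calculation gives a reaction energy of -33.0 kcal/mol at B3LYP-D3(BJ)/def2-SVP and of -23.3 kcal/mol at B3LYP-D3(BJ)/def2-TZVP, a shift of +9.7 kcal/mol. For this class (70 counted steps), the shift has a median of +8.7 kcal/mol, eight of ten from +7.9 kcal/mol to +9.6 kcal/mol; among those counted, this step lies over that span. With a further step of this class in hand, add 8.7 kcal/mol to its reaction energy at B3LYP-D3(BJ)/def2-SVP to estimate the one at B3LYP-D3(BJ)/def2-TZVP, allowing 0.9 kcal/mol, that span's farthest reach from its median; the margin tells how well the one level can stand in for the other in this class, not how accurate either is. For this step the rule yields -33.0 kcal/mol plus 8.7 kcal/mol, that is -24.3 kcal/mol, where B3LYP-D3(BJ)/def2-TZVP gives -23.3 kcal/mol; the difference, 1.0 kcal/mol, is outside the margin; without the median shift the two values lie 9.7 kcal/mol apart.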